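Take the step as drawn: `COC(=O)O[C:2]1=[CH:4][C@@H:5](c2ccccc2)[S:1](=O)(=O)[CH2:8]1>>COC(=O)O[C:2](/[CH:4]=[CH:5]\c1ccccc1)=[CH2:8].O=[S:1]=O`. The starting ring has five atoms: S1, C2, C4, C5 and C8. Sulfur carries its two oxygens as a sulfone. On one side of it stands C5, which bears the phenyl group and one hydrogen. On the other side stands C8, a plain methylene. C2 carries the methyl carbonate group through an oxygen and is double-bonded to C4, which bears one hydrogen.

Comparing the two sides, C5-S1 and C8-S1 both break, and sulfur leaves with both of its oxygens. C5-C4 rises to a double bond, C2-C8 rises to a double bond, and C4-C2 drops to a single bond. The product keeps the phenyl group on C5 and the carbonate on C2, while C8 becomes a methylene end.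

The step drawn here, read from left to right, is a cheletropic loss of sulfur dioxide from a 3-sulfolene to a diene.

The saddle point and the minima on both sides were optimised at B3LYP-D3(BJ)/def2-SVP. Every other level here is a single point on those structures. A chemist reading a barrier from a paper wants to ask two things. How high is the barrier for this ring to give up its sulfur? And how far does that number differ from level to level?

For the bookkeeping, energies are given in electronic energy at B3LYP-D3(BJ)/def2-SVP in the gas phase, unless something else is named, and a barrier is counted from the reactant at its lowest located minimum. On the structures as optimised, the calculation gives a barrier of 18.8 kcal/mol in electronic energy above the reactant at its lowest located minimum at B3LYP-D3(BJ)/def2-SVP in the gas phase. The overall step, from the ring to the two products, carries a reaction energy in electronic energy between the separate, relaxed molecules of the two sides at B3LYP-D3(BJ)/def2-SVP in the gas phase that comes to 7.5 kcal/mol.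

Now the single points, one level after the other, beginning with M06-2X/6-31G(d). For the saddle point, this calculation has a barrier of 29.6 kcal/mol in electronic energy above the reactant at its lowest located minimum at M06-2X/6-31G(d)//B3LYP-D3(BJ)/def2-SVP in the gas phase. The two products, set against the ring, come with a reaction energy in electronic energy between the separate, relaxed molecules of the two sides at M06-2X/6-31G(d)//B3LYP-D3(BJ)/def2-SVP in the gas phase that comes to 14.5 kcal/mol. Put as a shift, going from B3LYP-D3(BJ)/def2-SVP to M06-2X/6-31G(d)//B3LYP-D3(BJ)/def2-SVP, in electronic energy in the gas phase, raises the barrier, counted from the reactant at its lowest located minimum, by 10.8 kcal/mol.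

The remaining level is PBE0-D3(BJ)/def2-SVP. The saddle point now stands at a barrier of 26.7 kcal/mol in electronic energy above the reactant at its lowest located minimum at PBE0-D3(BJ)/def2-SVP//B3LYP-D3(BJ)/def2-SVP in the gas phase. For the overall step, the single points yield a reaction energy in electronic energy between the separate, relaxed molecules of the two sides at PBE0-D3(BJ)/def2-SVP//B3LYP-D3(BJ)/def2-SVP in the gas phase that comes to 19.1 kcal/mol. As a shift for this last pair, going from B3LYP-D3(BJ)/def2-SVP to PBE0-D3(BJ)/def2-SVP//B3LYP-D3(BJ)/def2-SVP, in electronic energy in the gas phase, raises the barrier, counted from the reactant at its lowest located minimum, by 7.9 kcal/mol.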